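`[CH:3]#[N+:2][S-:5].C[C:7](C)=[CH:9]C=O>>C[C:7]1(C)[CH:3]=[N:2][S:5][C@@H:9]1C=O`

`[CH:3]#[N+:2][S-:5].C[C:7](C)=[CH:9]c1cccc(Cl)c1>>C[C:7]1(C)[CH:3]=[N:2][S:5][C@H:9]1c1cccc(Cl)c1`

The two reactions shown share their class: either one, taken from left to right as drawn, is a 1,3-dipolar cycloaddition of a nitrile sulfide to an alkene.

Same in both: the left-hand side holds the nitrile sulfide `[CH:3]#[N+:2][S-:5]`, a chain of C3, N2 and S5, with a hydrogen on C3, a triple bond C3-N2, the positive charge on N2 and the negative charge on S5. Its partner on that side is an alkene with two methyl groups on C7 and a double bond C7-C9: `CC(C)=CC=O` in the formyl member, `CC(C)=Cc1cccc(Cl)c1` in the 3-chlorophenyl member.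

The right-hand side of each reaction is one molecule with a five-membered ring: `C[C:7]1(C)[CH:3]=[N:2][S:5][C@@H:9]1C=O` in the formyl member, `C[C:7]1(C)[CH:3]=[N:2][S:5][C@H:9]1c1cccc(Cl)c1` in the 3-chlorophenyl member. Its ring atoms, in order, are C7, C3, N2, S5 and C9. Two bonds form, C3-C7 and S5-C9, and they appear only on the right. C7-C9 drops to a single bond. C3-N2 is triple on the left and double on the right.

The one changed group stands on C9: a formyl group in the formyl member, a 3-chlorophenyl group in the 3-chlorophenyl member. That puts it directly on an atom whose bonds change, on both sides: on the alkene carbon C9 at the left, and on the ring carbon C9, bonded to S5 and C7, at the right.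

Structures are not part of the comparison: reactants and products are those of B3LYP-D3(BJ)/def2-SVP, and so are the harmonic frequencies; the four reaction energies are computed at B3LYP-D3(BJ)/def2-SVP for the gas phase; a reaction energy is, for both members, the difference between the separate, relaxed molecules of the two sides, left-hand side subtracted from right-hand side; which member has the lower, that is the more negative, reaction energy is said only for differences above 1.0 kcal/mol; the zero-point-corrected energy of a molecule is its electronic energy together with what its harmonic vibrations hold at absolute zero.

In electronic energy the formyl member shows a reaction energy of -39.1 kcal/mol, the 3-chlorophenyl member one of -43.2 kcal/mol; the difference comes to 4.1 kcal/mol, and the lower value belongs to the 3-chlorophenyl member.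

The formyl member has a reaction energy of -34.7 kcal/mol in the zero-point-corrected energy, the 3-chlorophenyl member one of -38.8 kcal/mol; the 3-chlorophenyl member's reaction energy is the lower of the two, by 4.1 kcal/mol.

Run the 3-chlorophenyl member's reaction forwards and the formyl member's backwards, on paper: the energy of that exchange is the 3-chlorophenyl member's reaction energy less the formyl member's.

From electronic energy to the zero-point-corrected energy, +4.4 kcal/mol is the shift of the formyl member's reaction energy and +4.4 kcal/mol that of the 3-chlorophenyl member's; the difference is -4.1 kcal/mol both times: unchanged to the tenth.

For this class the count runs over 1,131 pairs, which draw on 621 reactions: the median sizes are 3.9 kcal/mol for the shift of a reaction energy and 0.3 kcal/mol for the change of a difference; in eight pairs out of ten the change stays at 0.7 kcal/mol or less; a lower member can be named in electronic energy in 879 pairs: in the zero-point-corrected energy the same member is lower in 833, the other in none, and the call is too close in 46; that count includes this pair.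

If a further pair from the class is to be judged, carry the difference in electronic energy over unchanged; eight times out of ten the difference in the zero-point-corrected energy lies within 0.7 kcal/mol of that; in 833 of the 879 ranked pairs the lower member stays the same; single reaction energies are shifted at least twice as much, 3.9 kcal/mol against 0.3 kcal/mol in the median; agreement between the two settings is counted; the accuracy of the harmonic treatment is a separate matter.

In this pair the difference is the same to the tenth at both settings, within the rule's 0.7 kcal/mol; the 3-chlorophenyl member stays the lower member, in electronic energy and in the zero-point-corrected energy.

How often such an estimate holds was counted on some computed cases of the class; for further cases it may hold less often.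

On the same geometries the more reliable ωB97M-V/def2-TZVP gives electronic reaction energies of -49.1 kcal/mol for the formyl member and -51.2 kcal/mol for the 3-chlorophenyl member.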